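`C=C/[CH:1]=[N+:5](\C)[CH2-:7].CC(C)[C:4]#[CH:8]>>C=C[C@H:1]1[N:5](C)[CH2:7][CH:8]=[C:4]1C(C)C`

`CC(=O)/[CH:1]=[N+:5](\C)[CH2-:7].CC(C)[C:4]#[CH:8]>>CC(=O)[C@H:1]1[N:5](C)[CH2:7][CH:8]=[C:4]1C(C)C`

The two reactions shown share their class: either one, taken from left to right as drawn, is a 1,3-dipolar cycloaddition of an azomethine ylide to an alkyne.

Both members share the alkyne on the left-hand side, with an isopropyl group on C4 and a hydrogen on C8. They also share the frame of the azomethine ylide, in which the positively charged N5 carries a methyl group, a double bond to C1 and a single bond to the negatively charged methylene carbon C7. The right-hand side of each reaction is one molecule with a ring of five atoms: C1, N5, C7, C8 and C4. It has two bonds that the left-hand side lacks, C1-C4 and C7-C8. No bond between two atoms is gone altogether. The bond between C4 and C8 is triple on the left-hand side and double on the right-hand side, the bond between C1 and N5 is double on the left-hand side and single on the right-hand side, and the formal charges on N5 and C7 are absent from the right-hand side. The one changed group is a vinyl group in the vinyl member and an acetyl group in the acetyl member. On both sides of each reaction it is bonded directly to C1, an atom whose bonds change. On the right-hand side, C1 is the ring carbon between N5 and C4.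

Neither the kind of energy nor the medium changes: each number is an electronic reaction energy in the gas phase; a difference of 1.0 kcal/mol or less is too close to call; above that, the lower reaction energy is the more negative or less positive one; a reaction energy is, for both members, the difference between the separate, relaxed molecules of the two sides, left-hand side subtracted from right-hand side; the structures of reactants and products were optimised once, at B3LYP-D3(BJ)/def2-SVP, and both levels use them.

Taken at B3LYP/def2-SVP, the reaction energy is -69.5 kcal/mol in the vinyl member's case and -63.0 kcal/mol in the acetyl member's, so that the vinyl member lies 6.5 kcal/mol lower.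

The vinyl member's reaction energy at B3LYP-D3(BJ)/def2-SVP amounts to -78.0 kcal/mol, the acetyl member's to -72.3 kcal/mol, so that the vinyl member lies 5.7 kcal/mol lower.

The acetyl member's reaction energy less the vinyl member's equals the energy of an exchange on paper, in which the acetyl member's reaction runs forwards and the vinyl member's backwards.

The vinyl member's reaction energy shifts by -8.5 kcal/mol between B3LYP/def2-SVP and B3LYP-D3(BJ)/def2-SVP; the acetyl member's shifts by -9.3 kcal/mol; the difference between the two changes by 0.8 kcal/mol, from +6.5 kcal/mol to +5.7 kcal/mol.

In this class, where 876 pairs of 582 reactions are counted, a pair's difference changes by a median of 0.6 kcal/mol, against 7.5 kcal/mol for a reaction energy alone, both as sizes; in eight pairs out of ten the change is 1.2 kcal/mol or less; for the 784 pairs that can be ranked at B3LYP/def2-SVP, the ranking at B3LYP-D3(BJ)/def2-SVP is the same in 755, reversed in none and too close to call in 29; the pairs counted for the class include this pair.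

If a further pair from the class is to be judged, carry the difference at B3LYP/def2-SVP over unchanged; eight times out of ten the difference at B3LYP-D3(BJ)/def2-SVP lies within 1.2 kcal/mol of that; the ranking is kept in 755 of 784 ranked pairs; one reaction energy alone shifts by 7.5 kcal/mol in the median, at least double the 0.6 kcal/mol of a difference; what is measured is the change of level, not the error of either level.

Carried over unchanged, this pair's difference would be off by 0.8 kcal/mol, within the 1.2 kcal/mol allowed; and the vinyl member keeps the lower reaction energy from B3LYP/def2-SVP to B3LYP-D3(BJ)/def2-SVP.

How often such an estimate holds was counted on some computed cases of the class; for further cases it may hold less often.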